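Start by looking at which groups sit on the reacting atoms in this drawing: `C/[N:8]=[N+:2](\C)[N-:7]C(=O)C(F)F.Br[C:1]#[CH:4]>>C[N:8]1[N:2](C)[N:7](C(=O)C(F)F)[C:1](Br)=[CH:4]1`. The step drawn here, read from left to right, is a 1,3-dipolar cycloaddition of an azimine to an alkyne.

What do you have on the left? The azimine is a chain of three nitrogen atoms, N8, N2 and N7. At one end, N8 carries a methyl group and is drawn with a double bond to N2. N2, the middle atom, carries a second methyl group and a formal positive charge. At the other end, N7 carries a formal negative charge and a difluoroacetyl group, attached through its carbonyl carbon. The partner is a small alkyne, with C1 and C4 joined by a triple bond. C1 carries a bromine atom, and C4 carries a hydrogen atom.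

What do you have on the right? You have one molecule, built around a ring of five atoms. The formal charges on N2 and N7 are gone.

Which bonds are new? Two bonds form: N8-C4 ties the methyl-bearing end of the chain to the carbon with the hydrogen, and N7-C1 ties the acylated end to the carbon with the bromine. Which bonds are lost? N8-N2 drops to a single bond, and C4-C1 drops to a double bond.

Each reaction energy is the difference between the separate, relaxed molecules of the two sides: what the product side has, less what the reactant side has; a single level serves throughout, B3LYP-D3(BJ)/def2-SVP in the gas phase, for geometries and harmonic frequencies too; the class is one in which two molecules become one. The correction of this step is +3.9 kcal/mol: its reaction energy is -66.6 kcal/mol in electronic energy and -62.7 kcal/mol with zero-point energy. Every vibration keeps some energy even at absolute zero, its zero-point energy; two molecules end as one, so free motion has turned into further vibrations, and the product side holds more zero-point energy. Class aside, over 22,029 computed steps in which two molecules become one, none larger than 28 non-hydrogen atoms, the median correction is +4.5 kcal/mol, four in five from +3.4 kcal/mol to +5.6 kcal/mol; where no class is known, add 4.5 kcal/mol to the electronic reaction energy and keep a margin of 1.1 kcal/mol. That margin comes from the classes counted, most of them cycloadditions, and holds less often outside them. In this one class 413 steps are counted: median correction +4.1 kcal/mol, four fifths of them between +3.6 kcal/mol and +4.5 kcal/mol; the step told here stands inside that range. Knowing the class sharpens the estimate: add 4.1 kcal/mol to the electronic reaction energy of a further step to reach the one with zero-point energy, margin 0.5 kcal/mol (how far that range reaches from its median); the two margins come from how far the corrections scatter; the error of the level itself is in neither. The coarser rule, worked on this step, gives -62.1 kcal/mol where the calculation has -62.7 kcal/mol: 0.6 kcal/mol apart, inside the coarser rule's margin of 1.1 kcal/mol. By the class's rule the estimate is -66.6 kcal/mol plus 4.1 kcal/mol, or -62.5 kcal/mol: a gap of 0.2 kcal/mol to the computed -62.7 kcal/mol, inside that rule's margin of 0.5 kcal/mol; of the two the class's rule lands nearer. On the same geometries the more reliable ωB97M-V/def2-TZVP gives this step an electronic reaction energy of -63.5 kcal/mol.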